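Take the structures as drawn: `c12c(cc(SC)cc2)[c:5]([O-:9])c(c(=O)n1C)S(=O)(Cc1ccccc1)=O.[CH3:6][Br:3]>>CSc1ccc2n(C)c(c([c:5]([O:9][CH3:6])c2c1)S(=O)(Cc1ccccc1)=O)=O.[Br-:3]`. In the substrate, O9 carries the formal negative charge and sits on C5, a ring carbon. That ring is six-membered and also holds a carbonyl group and the methylated nitrogen. One neighbour of C5 bears a sulfonyl group with a benzyl group on its sulfur; the other neighbour is a carbon shared with the benzene ring. In the bromomethane, C6 bears three hydrogens and Br3. What happens here is an SN2 attack on an alkyl halide by an aryloxide. As drawn, O9-C6 forms and C6-Br3 breaks, and in the products the negative charge stands on bromide.

What has to be known, then? How close is O9 to C6 at the saddle point, how stretched is C6-Br3, and what does that structure cost? Each length needs a yardstick. As yardsticks, the computation finds C6-Br3 of length 1.95 Å in the path's first minimum and O9-C6 measuring 1.44 Å at the product end of the path. For the structure in question, the computed geometry has lengths of 1.87 Å for O9-C6 and 2.53 Å for C6-Br3 at the transition state. Do O9, C6 and Br3 stand in line? The computed structure has O9-C6-Br3 at 175° in the transition state.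

A length is one measure of a bond, and a bond order is another. Here charges and Wiberg bond orders were taken from GFN2-xTB. For the two reacting bonds, the structure has an O9-C6 bond order of 0.45 in the transition structure beside a C6-Br3 bond order of 0.43. What of the bond that ties O9 to the ring? The computation returns a C5-O9 bond order of 1.31. And which partner gives electrons? The substrate has given up charge at the transition state, and the bromomethane has taken up charge at the saddle point.

One question remains open: the cost. OrbMol v2 (a neural network potential) provided structures and energies. For the energy, numbers mean gas-phase free energy (Grimme's treatment of low modes, at 298 K and 1 atm), counted from the partners' complex, where nothing else is named. The step comes out with a barrier of 25.1 kcal/mol. The path began from a single initial conformer. The potential mimics ωB97M-V in def2-TZVPD.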